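A: The step as drawn is `C/[N:9]=[CH:6]/[CH-:8][N+:1]#[C:2]C1CCCC1>>C[n:9]1[cH:6][cH:8][n:1][c:2]1C1CCCC1`. A methyl group sits on N9, and a cyclopentyl ring sits on C2. C8 carries one hydrogen and the formal negative charge, while N1 carries the formal positive charge.
B: Which atoms have to meet?
A: N9, C6, C8, N1 and C2 make up a chain, and the new bond C2-N9 closes it. The step drawn here, read from left to right, is a ring closure of a C-imidoyl nitrile ylide to an imidazole.
B: The product has a five-membered ring, with the methyl group and the cyclopentyl ring still in place. How high is the saddle point on the way there, and which number do we call the barrier?
A: We need a convention for that. Unless something else is named, an energy here is an electronic energy at ωB97M-V/def2-TZVP on geometries from B3LYP-D3(BJ)/def2-SVP in the gas phase and a barrier is counted from the reactant at its lowest located minimum. On that footing the calculation finds a barrier that comes to 1.9 kcal/mol above the reactant at its lowest located minimum, in electronic energy at ωB97M-V/def2-TZVP//B3LYP-D3(BJ)/def2-SVP in the gas phase.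
B: That is the bare electronic energy. What happens once the vibrations come in?
A: Zero-point energy is the vibrational energy that a molecule keeps even in its lowest vibrational state. With that term included, the saddle point has a barrier that comes to 1.5 kcal/mol above the reactant at its lowest located minimum, in electronic energy with zero-point energy at ωB97M-V/def2-TZVP//B3LYP-D3(BJ)/def2-SVP in the gas phase.
B: And enthalpy?
A: For enthalpy the step has a barrier that comes to 1.0 kcal/mol above the reactant at its lowest located minimum, in enthalpy at ωB97M-V/def2-TZVP//B3LYP-D3(BJ)/def2-SVP in the gas phase.
B: Free energy?
A: The harmonic treatment brings a barrier that comes to 2.2 kcal/mol above the reactant at its lowest located minimum, in free energy (harmonic, 1 atm) at ωB97M-V/def2-TZVP//B3LYP-D3(BJ)/def2-SVP in the gas phase.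
B: What about the low modes?
A: Their treatment brings a barrier that comes to 2.1 kcal/mol above the reactant at its lowest located minimum, in free energy (low modes after Grimme, 1 atm) at ωB97M-V/def2-TZVP//B3LYP-D3(BJ)/def2-SVP in the gas phase.
B: Now the standard state.
A: The harmonic route gives a barrier that comes to 2.2 kcal/mol above the reactant at its lowest located minimum, in free energy (harmonic, 1 M) at ωB97M-V/def2-TZVP//B3LYP-D3(BJ)/def2-SVP in the gas phase. The route with the low modes gives a barrier that comes to 2.1 kcal/mol above the reactant at its lowest located minimum, in free energy (low modes after Grimme, 1 M) at ωB97M-V/def2-TZVP//B3LYP-D3(BJ)/def2-SVP in the gas phase.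
B: Keep the geometries and change the level. What then?
A: The barrier in electronic energy above the reactant at its lowest located minimum in the gas phase, always with the saddle point and the minima on both sides as optimised at B3LYP-D3(BJ)/def2-SVP, comes to 3.7 kcal/mol at B3LYP-D3(BJ)/def2-SVP, 3.5 kcal/mol at PBE0-D3(BJ)/def2-SVP, 3.1 kcal/mol at PBE0-D3(BJ)/def2-TZVP and 1.9 kcal/mol at ωB97M-V/def2-TZVP.
B: And measured against the level of the geometry itself?
A: In electronic energy in the gas phase, the change from B3LYP-D3(BJ)/def2-SVP to PBE0-D3(BJ)/def2-SVP//B3LYP-D3(BJ)/def2-SVP moves the barrier, counted from the reactant at its lowest located minimum, by 0.2 kcal/mol: the two values count as about the same. Next, in electronic energy in the gas phase, the change from B3LYP-D3(BJ)/def2-SVP to PBE0-D3(BJ)/def2-TZVP//B3LYP-D3(BJ)/def2-SVP moves the barrier, counted from the reactant at its lowest located minimum, by 0.6 kcal/mol: the two values count as about the same.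
B: Last, a continuum solvent.
A: At B3LYP-D3(BJ)/def2-SVP, in electronic energy, a conductor-like polarizable continuum model of acetonitrile in place of the gas phase moves the barrier, counted from the reactant at its lowest located minimum, by 0.5 kcal/mol: the two values count as about the same. Then at B3LYP-D3(BJ)/def2-SVP, in electronic energy, the SMD (solvation model based on density) continuum model of acetonitrile in place of the gas phase moves the barrier, counted from the reactant at its lowest located minimum, by 0.5 kcal/mol: the two values count as about the same. With a second solvent, at B3LYP-D3(BJ)/def2-SVP, in electronic energy, a conductor-like polarizable continuum model of toluene in place of the gas phase moves the barrier, counted from the reactant at its lowest located minimum, by 0.2 kcal/mol: the two values count as about the same. With its other model, at B3LYP-D3(BJ)/def2-SVP, in electronic energy, the SMD (solvation model based on density) continuum model of toluene in place of the gas phase moves the barrier, counted from the reactant at its lowest located minimum, by 0.4 kcal/mol: the two values count as about the same.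
B: Where does the step lead?
A: The step has a -63.3 kcal/mol reaction energy between the minima at the two ends of the path, in electronic energy at ωB97M-V/def2-TZVP//B3LYP-D3(BJ)/def2-SVP in the gas phase. It also shows a -54.9 kcal/mol reaction energy between the minima at the two ends of the path, in electronic energy at B3LYP-D3(BJ)/def2-SVP in the gas phase.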